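Groups at the reacting atoms, straight off the drawing: `F[C:9][F:7].CC(=O)N(C)[C:8]#[C:4]c1ccccc1>>CC(=O)N(C)[C:8]1=[C:4](c2ccccc2)[C@@:9]1(F)[F:7]`. The step drawn here, read from left to right, is an addition of a singlet carbene to an alkyne (a cyclopropene forms). The left side holds two molecules. One is difluorocarbene, `F[C:9][F:7]`: C9 carries two fluorines, F7 and an unlabelled one, and has no other neighbour. The other is the alkyne `CC(=O)N(C)[C:8]#[C:4]c1ccccc1`, with C8 and C4 as its triple-bonded carbons. C8 carries a nitrogen, and this nitrogen also bears a methyl group and an acetyl group. The molecule is an amide, with the alkyne on its nitrogen. C4 carries a phenyl ring directly. The two ends of the alkyne thus carry different groups: a nitrogen at one end, a ring carbon at the other. None of the three reacting carbons bears a hydrogen. The right side holds one molecule, the cyclopropene `CC(=O)N(C)[C:8]1=[C:4](c2ccccc2)[C:9]1(F)[F:7]`, and its ring has three members, all of them carbon. Two bonds are new there: C9-C8 and C9-C4, each from the carbene carbon to an alkyne carbon. No bond of the left side is gone as drawn. C8-C4 is a triple bond on the left and a double bond on the right, where it is part of the new ring. The amide nitrogen and the phenyl ring stand at the two ends of that double bond. C9, with two neighbours on the left, has four on the right: its two fluorines, C8 and C4. One set of geometries, optimised at B3LYP-D3(BJ)/def2-SVP, serves both levels; a reaction energy is the difference between the separate, relaxed molecules of the two sides; electronic energies in the gas phase are used throughout. This step's reaction energy is -61.0 kcal/mol at M06-2X/def2-TZVP and -58.2 kcal/mol at ωB97M-V/def2-TZVP: the reaction energy shifts by +2.8 kcal/mol. Within the class, over 239 counted steps, the shift has its median at +2.7 kcal/mol; +1.9 kcal/mol to +3.4 kcal/mol holds eight of ten; this step, one of those counted, lies inside that span. For a further step in this class, the estimate of the reaction energy at ωB97M-V/def2-TZVP is the value at M06-2X/def2-TZVP plus 2.7 kcal/mol, give or take 0.8 kcal/mol, that span's farthest reach from its median; that margin is on the change of level alone. Worked on this step, -61.0 kcal/mol plus 2.7 kcal/mol makes -58.3 kcal/mol, against -58.2 kcal/mol at ωB97M-V/def2-TZVP; the difference, 0.1 kcal/mol, is inside the margin.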